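Which moves first in this molecule, the bond that has to break or the bond that has to form? Here is the step as drawn: `CS[C:2](=[S:7])[O:9][CH2:3]/[CH:5]=[CH:4]/OC(C)C>>CS[C:2]([S:7][C@@H:4](OC(C)C)[CH:5]=[CH2:3])=[O:9]`. As drawn, from left to right, this step is a [3,3] rearrangement of an O-allylic thiono compound to the S-allylic thiolo compound, drawn as one step.

Read the left side with me. C2 carries the methylthio group, a double bond to S7 and a single bond to O9. O9 is bonded to the methylene carbon C3, C3 is bonded to C5, and C5 is double-bonded to C4, which bears the isopropoxy group. Now the right side: S7 is bonded to C4, which still bears the isopropoxy group, C2 has its double bond to O9, and the carbon-carbon double bond lies between C3 and C5. You can now name the changes: S7-C4 forms and O9-C3 breaks. In the same step, C2-O9 and C3-C5 rise to double bonds, while S7-C2 and C5-C4 drop to single bonds.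

What does the saddle point look like? The reacting atoms form a ring of six atoms, in a chair shape. The optimised structure has S7-C4 at 2.81 Å and O9-C3 at 2.05 Å at the transition state.

How far has each bond come? For this question, bond orders are Wiberg bond orders in the IAO basis and charges are IAO charges, at B3LYP-D3(BJ)/def2-SVP. S7-C4 has covered 20% of the way to its product bond order at the transition state, and O9-C3 has covered 67% of the way to its product bond order. Where does that place the saddle point between the two ends? On average the two forming and breaking bonds stand at 43% of their change in bond order, and the transition state is central.

Does O9 take up electrons as it parts from C3? The calculation has O9 with a charge of -0.29 e at the reactant end of the path, and O9 with a charge of -0.42 e at the transition state.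

Back to our opening question: what is the sequence? Along the path O9-C3 changes before S7-C4, and along the path the bonds change in one stage.

How high is the climb? What follows is free energy (low modes after Grimme, 1 atm) at PBE0-D3(BJ)/def2-TZVP on geometries from B3LYP-D3(BJ)/def2-SVP in the gas phase, with each barrier counted from the reactant at its lowest located minimum, wherever nothing else is named. The calculation gives a 20.0 kcal/mol barrier at PBE0-D3(BJ)/def2-TZVP//B3LYP-D3(BJ)/def2-SVP in the gas phase, in free energy (low modes after Grimme, 1 atm), above the reactant at its lowest located minimum. And where does the step end? It closes with a -12.5 kcal/mol reaction energy at PBE0-D3(BJ)/def2-TZVP//B3LYP-D3(BJ)/def2-SVP in the gas phase, in free energy (low modes after Grimme, 1 atm), between the reactant and the product, each at its lowest located minimum.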